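`C[C:5](C)([C:2]#[CH:6])[O:1][S@@:8](=O)c1ccc(Br)cc1`

We start with what stands on the board. C5 carries two methyl groups, the oxygen O1 and the alkyne carbon C2. C2 is triple-bonded to the terminal carbon C6, which bears one hydrogen. O1 links C5 to the sulfur S8, and S8 also holds a second oxygen and a bromophenyl ring. We write the whole step out: `C[C:5](C)([C:2]#[CH:6])[O:1][S@@:8](=O)c1ccc(Br)cc1>>C[C:5](C)=[C:2]=[CH:6][S:8](=O)(c1ccc(Br)cc1)=[O:1]`. As drawn, from left to right, this step is a [2,3] rearrangement of a propargyl sulfinate to an allenyl sulfone.

Reading across, C6-S8 forms and C5-O1 breaks. C2-C6 drops from a triple to a double bond, C2-C5 rises to a double bond, and O1-S8 rises to a double bond as well. So we have questions to put. How long are the two reacting bonds at the saddle point? Which of them has come further? What is happening along the carbon chain and at the sulfur? And how high is the pass?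

The calculation locates a saddle point with a single imaginary frequency of 325i cm-1, and there the reacting atoms form a ring of five atoms. The optimised structure has C6-S8 at 2.38 Å and C5-O1 at 1.93 Å at the transition state. For scale, the bond that breaks starts out as C5-O1 at 1.45 Å at the reactant end of the path, and the bond that forms ends as C6-S8 at 1.80 Å at the product end of the path.

To follow each bond we need a measure: the charges are IAO charges and the bond orders are of Wiberg's kind, in the IAO basis, at B3LYP-D3(BJ)/def2-SVP. C6-S8 has covered 35% of the way to its product bond order at the transition state, and C5-O1 has covered 54% of the way to its product bond order. At the transition state, C5-O1 is further along than C6-S8. Where does this place the saddle point on the path? The transition state is central, and along the path the bonds change in one stage.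

Now the carbon chain, where the saddle point has C2-C5 with a bond order of 1.29 at the transition state and C6-C2 with a bond order of 2.44. What of the charges at the sulfur end? O1 shows a charge of -0.57 e on O1 at the reactant end of the path and a charge of -0.74 e on O1 at the transition state. S8 shows a charge of 1.24 e on S8 at the reactant end of the path and a charge of 1.47 e on S8 at the transition state.

Now the energy. Unless something else is named, barriers are counted from the reactant at its lowest located minimum and given in electronic energy, in the gas phase, at ωB97M-V/def2-TZVP//B3LYP-D3(BJ)/def2-SVP. The climb comes out as a 30.5 kcal/mol barrier at ωB97M-V/def2-TZVP//B3LYP-D3(BJ)/def2-SVP in the gas phase, in electronic energy, above the reactant at its lowest located minimum. Where does the step end? The calculation closes it with a -13.6 kcal/mol reaction energy at ωB97M-V/def2-TZVP//B3LYP-D3(BJ)/def2-SVP in the gas phase, in electronic energy, between the reactant and the product, each at its lowest located minimum.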